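The difluoromethyl member: `FC(F)[C:6]1=[CH:3][C@@H:8](c2ccccc2)[N:2]=[N:1][CH2:7]1>>FC(F)[C:6](/[CH:3]=[CH:8]/c1ccccc1)=[CH2:7].[N:2]#[N:1]`. The methoxycarbonyloxy member: `COC(=O)O[C:6]1=[CH:3][C@H:8](c2ccccc2)[N:2]=[N:1][CH2:7]1>>COC(=O)O[C:6](/[CH:3]=[CH:8]/c1ccccc1)=[CH2:7].[N:2]#[N:1]`. The two reactions shown share their class: either one, taken from left to right as drawn, is a retro-Diels-Alder loss of dinitrogen from a 3,6-dihydropyridazine to a diene.

Both members share one skeleton, and the atom labels mean the same in each. The left-hand side is one molecule, a six-membered ring with two neighbouring nitrogens. Going round the ring: C6, C3, C8, N2, N1, C7, and back to C6. C3-C6 and N1-N2 are drawn double there, and C8 carries a phenyl ring. The right-hand side is two molecules: dinitrogen, made of N1 and N2, and an open-chain diene with C7, C6, C3 and C8 in a row, ending in a methylene at C7 and in the phenyl-bearing carbon C8. Gone on the right are C8-N2 and C7-N1, so two bonds break. On the right, C3-C6 is single, C3-C8 and C6-C7 are double, and N1-N2 is triple.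

One group differs, the one on C6. The difluoromethyl member has a difluoromethyl group there, bonded through its carbon. The methoxycarbonyloxy member has a methoxycarbonyloxy group, bonded through its oxygen. In both reactions the group is on C6 on each side, an atom whose bonds to C3 and C7 differ between the two sides. C6 is also next to C7, the carbon of the broken C7-N1 bond, and C3 lies between C6 and C8, the carbon of the broken C8-N2 bond.

Neither kind of energy has structures of its own: structures and harmonic frequencies are those of B3LYP-D3(BJ)/def2-SVP; reaction energies are ranked with their signs, the more negative being the lower, and not ranked at 1.0 kcal/mol or less apart; right-hand side less left-hand side, taken between the separate, relaxed molecules of the two sides: that is either member's reaction energy; the four reaction energies are computed at B3LYP-D3(BJ)/def2-SVP for the gas phase; free energy is meant at 298.15 K, with each molecule as an ideal gas at 1 atm; two product molecules have more free motion than the one reactant had, and only the free energy counts that gain of entropy. Taken in electronic energy, the reaction energy is -35.8 kcal/mol in the difluoromethyl member's case and -36.3 kcal/mol in the methoxycarbonyloxy member's; the two differ by 0.5 kcal/mol: too close to call. The reaction energies in free energy are -49.9 kcal/mol (the difluoromethyl member) and -51.5 kcal/mol (the methoxycarbonyloxy member); the methoxycarbonyloxy member's reaction energy is the lower of the two, by 1.6 kcal/mol. The difference, the methoxycarbonyloxy member's reaction energy less the difluoromethyl member's, is itself a reaction energy: that of a formal exchange, the methoxycarbonyloxy member's reaction run forwards and the difluoromethyl member's run backwards. The difluoromethyl member's reaction energy shifts by -14.1 kcal/mol between electronic energy and free energy; the methoxycarbonyloxy member's shifts by -15.2 kcal/mol; the difference between the two changes by 1.1 kcal/mol, from -0.5 kcal/mol to -1.6 kcal/mol. The count for this class covers 315 pairs built from 253 reactions: a pair's difference changes by a median of 0.4 kcal/mol, against 14.8 kcal/mol for a reaction energy alone, both as sizes; in eight pairs out of ten the change is 0.8 kcal/mol or less; a lower member can be named in electronic energy in 240 pairs: in free energy the same member is lower in 216, the other in none, and the call is too close in 24; the pairs counted for the class include this pair. Given a further pair from this class, take the difference as it stands in electronic energy and use that value in free energy: eight pairs out of ten stay within 0.8 kcal/mol; the lower member stays the lower in 216 of 240 pairs that can be ranked; one reaction energy alone shifts by 14.8 kcal/mol in the median, at least double the 0.4 kcal/mol of a difference; whether the harmonic treatment is right in itself, these counts do not say. The rule, applied to this pair, misses by 1.1 kcal/mol, outside the 0.8 kcal/mol allowed; and a ranking is possible in free energy (the methoxycarbonyloxy member lower) but not in electronic energy.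

How often such an estimate holds was counted on some computed cases of the class; for further cases it may hold less often.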